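`CC[C:3](CC)=[O+:9][O-:5].CC[OH:6]`

Which bonds are new and which are gone in this step, and what stands on each side of it? Two ethyl groups sit on C3, the carbon end of the carbonyl oxide, and one ethyl group sits on O6, the oxygen of the alcohol, which also carries H6. The step as drawn is `CC[C:3](CC)=[O+:9][O-:5].CC[OH:6]>>CC[C:3](CC)([O:9][OH:5])[O:6]CC`. The step drawn here, read from left to right, is an addition of the O-H bond of a single water or alcohol molecule across a carbonyl oxide, computed in the gas phase. The carbonyl oxide `CC[C:3](CC)=[O+:9][O-:5]` is a chain of three atoms: C3 is double-bonded to O9, which carries a formal positive charge and is bonded to O5, which carries a formal negative charge. The alcohol `CC[OH:6]` is ethanol, a neutral molecule. The product `CC[O:6][C:3](CC)(CC)[O:9][OH:5]` is one neutral molecule with no formal charge on any atom. On the product side, C3-O6 is a new bond that puts an ethoxy group on C3. O5-H6 is also a new bond, and it completes a hydroperoxide group on C3, reached through O9. O6-H6 is gone: H6 passes from O6 to O5. C3-O9 drops to a single bond, and C3 now carries four single bonds, two to carbon and two to oxygen. The geometries come from B3LYP-D3(BJ)/def2-SVP and stay the same at both levels; a reaction energy is the difference between the separate, relaxed molecules of the two sides; the energies are electronic, in the gas phase. This step's reaction energy reads -37.4 kcal/mol at B3LYP/def2-SVP and -43.4 kcal/mol at B3LYP-D3(BJ)/def2-SVP: a shift of -6.0 kcal/mol. Over 124 counted steps of this class, shifts run from -6.9 kcal/mol to -2.9 kcal/mol in eight cases of ten, with a median of -4.9 kcal/mol; this step is among those counted and lies inside that span. With a further step of this class in hand, the estimate of the reaction energy at B3LYP-D3(BJ)/def2-SVP is the value at B3LYP/def2-SVP less 4.9 kcal/mol; 2.0 kcal/mol is the margin (how far that span reaches from its median); that margin is on the change of level alone. Applied to this step, the rule turns -37.4 kcal/mol into -42.3 kcal/mol (less 4.9 kcal/mol), where B3LYP-D3(BJ)/def2-SVP gives -43.4 kcal/mol, a gap of 1.1 kcal/mol, inside the margin; if the 4.9 kcal/mol is left out, the gap comes to 6.0 kcal/mol.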